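`C=C/[CH:8]=[CH:4]\[CH:7]=[CH:9]/[CH2:6]C1CCC1>>C=C[CH2:8]/[CH:4]=[CH:7]\[CH:9]=[CH:6]\C1CCC1`

`C=C/[CH:8]=[CH:4]\[CH:7]=[CH:9]/[CH2:6]c1ccc(Br)cc1>>C=C[CH2:8]/[CH:4]=[CH:7]\[CH:9]=[CH:6]\c1ccc(Br)cc1`

As drawn, from left to right, either reaction is a [1,5]-sigmatropic hydrogen shift.

The single change between the two structures is the group on C6, an atom that loses its bond to H6: a saturated four-membered ring in the cyclobutyl member, and a benzene ring with bromine para to the point of attachment in the 4-bromophenyl member. Apart from that group, the two reactants are drawn alike. Each is an open chain of seven carbons with three conjugated double bonds: a vinyl group stands on C8, C8 is doubly bonded to C4, C4 is joined to C7, C7 is doubly bonded to C9, and C9 is joined to the saturated carbon C6, which carries H6, a second hydrogen and the varied group. In both reactions the H6-C6 bond breaks and the H6-C8 bond forms in the same step. C6-C9 rises to a double bond and C7-C4 rises to a double bond, while C9-C7 drops to a single bond and C4-C8 drops to a single bond. Neither the four-membered ring nor the benzene ring takes part in a drawn bond change. In each product, C8 is a saturated carbon carrying the former H6 and a second hydrogen, and it separates the vinyl group from a conjugated diene made up of C4, C7, C9 and C6, with the varied group at the C6 end.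

Every barrier below is an electronic energy in the gas phase; the zero of both barriers is the reactant at its lowest located minimum; the geometries come from B3LYP-D3(BJ)/def2-SVP for both levels; gaps of 1.0 kcal/mol or less are left uncalled.

At B3LYP/def2-SVP the calculation gives 42.5 kcal/mol for the cyclobutyl member and 38.8 kcal/mol for the 4-bromophenyl member; the gap is 3.7 kcal/mol, and the lower barrier is the 4-bromophenyl member's.

The barriers at B3LYP-D3(BJ)/def2-SVP are 39.7 kcal/mol for the cyclobutyl member and 35.9 kcal/mol for the 4-bromophenyl member: the two lie 3.8 kcal/mol apart, and the 4-bromophenyl member has the lower barrier.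

With the change of level the cyclobutyl member's barrier moves by -2.8 kcal/mol and the 4-bromophenyl member's by -2.9 kcal/mol; the gap between the two, counted as the 4-bromophenyl member's barrier less the cyclobutyl member's, changes from -3.7 kcal/mol to -3.8 kcal/mol, by 0.1 kcal/mol.

Among 243 counted pairs that 139 reactions of the class form, the same change of level moves a barrier by 2.5 kcal/mol in the median and a pair's gap by 0.3 kcal/mol, sizes without sign; eight of ten gaps move by 0.8 kcal/mol or less; of the 113 pairs with a called gap at B3LYP/def2-SVP the order is the same at B3LYP-D3(BJ)/def2-SVP for 99, the other way round for 1 and too close to call for 13; this pair is one of those counted.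

When a further pair of the class is taken up, the gap at B3LYP/def2-SVP carries over to B3LYP-D3(BJ)/def2-SVP as it is, within 0.8 kcal/mol in eight cases of ten; a single barrier is another matter: its median move, 2.5 kcal/mol, is at least twice the gap's, 0.3 kcal/mol; how true either level is lies outside these numbers.

For this pair the gap's move is 0.1 kcal/mol: within the 0.8 kcal/mol that covers eight cases of ten; the order of the two holds, with the 4-bromophenyl member the lower at B3LYP/def2-SVP as at B3LYP-D3(BJ)/def2-SVP.

How often such an estimate holds was counted on some computed cases of the class; for further cases it may hold less often.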